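Question: how high is the barrier of this step, and how does its number change with the level of theory?

The step as drawn is `C[C@@:3]1(C(F)(F)F)[CH2:4][O:1][C:2]1=O>>C[C:3](C(F)(F)F)=[CH2:4].O=[C:2]=[O:1]`. C3 carries a methyl group and a trifluoromethyl group, and it is bonded to the carbonyl carbon C2 and to the methylene carbon C4. C4 is bonded to O1, and O1 is bonded to C2. The drawn lactone has a four-membered ring. The bonds C3-C2 and C4-O1 break, C3-C4 rises to a double bond, and O1-C2 rises to a double bond. The step drawn here, read from left to right, is a loss of carbon dioxide from a beta-lactone ([2+2] cycloreversion to an alkene).

The forecaster reasoned that two strong single bonds must break along an orbitally awkward path. It expected partial positive charge on C4 at the saddle point. The forecaster thought that a bare methylene would stabilize this charge poorly. The trifluoromethyl group on C3 should disfavor it further by inductive pull. The methyl group on C3 should help too weakly to compensate. Opening the ring should lower the barrier somewhat. For the energy of the whole step, the forecaster reasoned that opening the ring and forming carbon dioxide should outweigh the cost of breaking two single bonds for two new pi bonds. The trifluoromethyl group on the alkene should trim that gain a little. The forecaster concluded that the step should release energy.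

What follows is electronic energy at ωB97M-V/def2-TZVP on geometries from B3LYP-D3(BJ)/def2-SVP in the gas phase wherever nothing else is named, with each barrier counted from the reactant at its lowest located minimum. For this saddle point, the calculation gives a barrier in electronic energy above the reactant at its lowest located minimum at ωB97M-V/def2-TZVP//B3LYP-D3(BJ)/def2-SVP in the gas phase that comes to 44.1 kcal/mol. The blind forecast of 46.0 kcal/mol for the barrier in electronic energy above the reactant at its lowest located minimum at ωB97M-V/def2-TZVP//B3LYP-D3(BJ)/def2-SVP in the gas phase was 1.9 kcal/mol too high, which counts as a hit.

Now the same structures at the other levels. With the saddle point and the minima on both sides kept as optimised at B3LYP-D3(BJ)/def2-SVP, the barrier in electronic energy above the reactant at its lowest located minimum in the gas phase comes to 40.2 kcal/mol at B3LYP-D3(BJ)/def2-SVP, 40.3 kcal/mol at B3LYP/6-31G(d), 44.9 kcal/mol at M06-2X/6-311+G(d,p), 45.2 kcal/mol at M06-2X/def2-TZVP and 44.1 kcal/mol at ωB97M-V/def2-TZVP. Each shift below starts from the level of the geometries. In electronic energy in the gas phase, the change from B3LYP-D3(BJ)/def2-SVP to B3LYP/6-31G(d)//B3LYP-D3(BJ)/def2-SVP moves the barrier, counted from the reactant at its lowest located minimum, by 0.1 kcal/mol, which counts as about the same. The next comparison brings in the second functional. In electronic energy in the gas phase, the change from B3LYP-D3(BJ)/def2-SVP to M06-2X/6-311+G(d,p)//B3LYP-D3(BJ)/def2-SVP raises the barrier, counted from the reactant at its lowest located minimum, by 4.7 kcal/mol. One further shift completes the comparison. In electronic energy in the gas phase, the change from B3LYP-D3(BJ)/def2-SVP to M06-2X/def2-TZVP//B3LYP-D3(BJ)/def2-SVP raises the barrier, counted from the reactant at its lowest located minimum, by 5.0 kcal/mol.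

The step ends in the alkene `C=C(C)C(F)(F)F` and carbon dioxide `O=C=O`. The energy of this change comes out as a reaction energy in electronic energy between the minima at the two ends of the path at ωB97M-V/def2-TZVP//B3LYP-D3(BJ)/def2-SVP in the gas phase that comes to -15.3 kcal/mol. Beside it stands a reaction energy in electronic energy between the minima at the two ends of the path at B3LYP-D3(BJ)/def2-SVP in the gas phase that comes to -16.9 kcal/mol. A third figure is a reaction energy in electronic energy between the separate, relaxed molecules of the two sides at ωB97M-V/def2-TZVP//B3LYP-D3(BJ)/def2-SVP in the gas phase that comes to -12.4 kcal/mol. The blind forecast of -20.0 kcal/mol for the reaction energy in electronic energy between the separate, relaxed molecules of the two sides at ωB97M-V/def2-TZVP//B3LYP-D3(BJ)/def2-SVP in the gas phase was 7.6 kcal/mol too low.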